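The larger molecule as drawn is a short chain: a methyl-bearing imine carbon, then a carbon with a formal negative charge, then a positively charged nitrogen doubly bonded to a terminal nitrogen that carries one hydrogen. Its partner is methane.

`[H]/N=C(/C)[CH-:8]/[NH+:6]=[N:4]/[H].[CH4:1]>>[H]/N=C(/C)[CH2:8][NH:6][NH:4][CH3:1]`

In the drawing C8-H1 forms, C1-N4 forms and C1-H1 breaks, and the reacting atoms make a ring of five atoms at the transition state. In the calculation, where the path begins, the two partners lie side by side in one complex.

Reactant end of the path, transition state, product end: in that order, the Wiberg orders (IAO basis, at B3LYP-D3(BJ)/def2-SVP) of the bonds that change: C8-H1 0.00, 0.57, 0.94; C1-N4 0.00, 0.45, 1.03; C1-H1 0.98, 0.37, 0.00; C8-N6 1.40, 1.11, 1.01; N6-N4 1.40, 1.32, 1.02.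

C1-H1 is one of the four carbon-hydrogen bonds of methane, and C1-N4 joins the methyl carbon to the terminal nitrogen of the chain. By the computed bond orders, among the bonds that form or break the one furthest along at the transition state is C1-H1, which breaks, at 62% of its change in bond order; the one least far along is C1-N4, which forms, at 43%.

In e, and once more in the order reactant end of the path, transition state, product end, the named atoms bear these IAO charges, at B3LYP-D3(BJ)/def2-SVP: C8 -0.16, -0.16, -0.16; H1 0.13, 0.13, 0.09; C1 -0.54, -0.51, -0.28; N4 -0.46, -0.35, -0.30; N6 0.05, -0.10, -0.31.

N6 is the nitrogen drawn with the formal positive charge, set between the anionic carbon C8 and the terminal nitrogen. For this part of the chain, the largest shift toward negative charge among the named atoms on the way to the transition state is N6's: 0.15 e. N4 is the terminal nitrogen, which holds one hydrogen in the drawing and receives the methyl group in the product. The computed charges show that among the named atoms N4 has become more positive by 0.11 e on the way to the transition state, more than any other. Methane is drawn neutral, and the formal charges on the chain cancel within that molecule. Between the chain and methane, neither partner's net charge reaches 0.05 e at the transition state.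

Added up over the changing bonds that end at one atom, the Wiberg orders at the reactant end of the path, at the transition state and at the product end come to: N6 (C8-N6 and N6-N4): 2.80, 2.43, 2.03, at the transition state neither lowest nor highest by as much as 0.10; N4 (C1-N4 and N6-N4): 1.40, 1.77, 2.05, at the transition state neither lowest nor highest by as much as 0.10.

For adding a methane carbon-hydrogen bond across C8 and N4, the calculation finds a 54.2 kcal/mol barrier in electronic energy above the separated molecules at ωB97M-V/def2-TZVP//B3LYP-D3(BJ)/def2-SVP in the gas phase.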